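Good, let us stand at the reactant end of the path and take the two molecules just as they are drawn: `C/[N+:6]([O-:5])=[CH:3]/c1cccc(Cl)c1.C[C:2]#[C:1]C(F)(F)F>>C[N:6]1[O:5][C:2](C)=[C:1](C(F)(F)F)[C@H:3]1c1cccc(Cl)c1`. What kind of step do you have here? The step drawn here, read from left to right, is a 1,3-dipolar cycloaddition of a nitrone to an alkyne.

Take the left-hand partner. You have a nitrogen, N6, that carries a methyl group and a formal positive charge. It is joined to O5, which carries the formal negative charge, and by a double bond to C3. C3 holds one hydrogen and a benzene ring with a chlorine atom at the meta position. The right-hand partner is a short chain: C1 and C2 are joined by a triple bond, with a methyl group on C2 and a trifluoromethyl group on C1.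

Now read the right-hand side of the arrow. The product holds a five-membered ring. Walk round it and you meet N6, O5, C2, C1 and C3. Two bonds form: C3-C1 and O5-C2. C3-N6 drops to a single bond. C1-C2 is drawn triple on the left and double on the right. Every group you have just met stays on its atom: the methyl group on N6, the methyl group on C2, the trifluoromethyl group on C1, the hydrogen and the ring on C3.

So much for the drawing; everything from here on comes from the calculation. What are its energies counted in, and from where? Energies are given in electronic energy at B3LYP-D3(BJ)/def2-SVP in the gas phase and a barrier is counted from the complex of the two partners, unless something else is named. And what do we mean by the order of a bond? By bond order is meant the Wiberg bond order in the IAO basis, by charge the IAO charge.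

The path runs in one stage. Keep your eye on C3-C1 and O5-C2, the two new bonds. The point at 27% of the stretch of the path in which the bonds change has an electronic energy at B3LYP-D3(BJ)/def2-SVP in the gas phase of 15.9 kcal/mol above the complex of the two partners, with 2.43 Å for C3-C1 (bond order 0.14), 2.24 Å for O5-C2 (0.18).

Where does the transition state lie? 43% of the stretch of the path in which the bonds change lies before the transition state. The two forming bonds have made 31% of their change in bond order at the transition state, on average: by that measure (under 40% early, over 60% late) it is early; where it lies on the way, in per cent of the stretch, is another measure.

How high is the barrier for you to cross? The calculation gives a barrier of 18.2 kcal/mol at B3LYP-D3(BJ)/def2-SVP in the gas phase, in electronic energy, above the complex of the two partners. Beside it stands a barrier of 19.0 kcal/mol at ωB97M-V/def2-TZVP//B3LYP-D3(BJ)/def2-SVP in the gas phase, in electronic energy, above the complex of the two partners.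

Now look again at C3-C1 and O5-C2. The point at 49% of the stretch of the path in which the bonds change has an electronic energy at B3LYP-D3(BJ)/def2-SVP in the gas phase of 17.8 kcal/mol above the complex of the two partners, with 2.16 Å for C3-C1 (bond order 0.38), 1.98 Å for O5-C2 (0.41).

From the point at 49% of that stretch the energy has 55.8 kcal/mol yet to fall to the minimum at the product end of the path. The step as a whole has a reaction energy of -38.0 kcal/mol at B3LYP-D3(BJ)/def2-SVP in the gas phase, in electronic energy, between the minima at the two ends of the path.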